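Start with what the drawing can vouch for. The alkene `[CH2:4]=[C:8](C#N)C#N` carries two cyano groups on C8 and only hydrogens on C4. The azide `[N-:6]=[N+:3]=[N:5]c1cccc([N+](=O)[O-])c1` carries a 3-nitrophenyl group on N5, and its partner in the comparison, `CCN=[N+]=[N-]`, carries an ethyl group on that same nitrogen. The reaction as drawn is `O=[N+]([O-])c1cccc([N:5]=[N+:3]=[N-:6])c1.N#C[C:8](C#N)=[CH2:4]>>N#C[C:8]1(C#N)[N:6]=[N:3][N:5](c2cccc([N+](=O)[O-])c2)[CH2:4]1`. N5-C4 forms and N6-C8 forms. The product is a ring of five atoms. The one change therefore sits directly on N5, an atom that gains a bond. Everything else in the two drawings is identical, and the drawing alone gives no energy.

What, then, could be argued from the structures before any number is known? The forecaster reasoned that the two cyano groups would make the alkene take electrons from the filled orbital of the azide. It reasoned that the ethyl group would leave that orbital high and ready to give. It reasoned that the aryl ring would spread the azide's electrons into its pi system and that the meta nitro group would withdraw still more. The forecaster expected the aryl azide to pay back its conjugation on bending. The forecaster concluded that the ethyl member would have the lower barrier and that the gap would be moderate.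

What follows is electronic energy at ωB97M-V/def2-TZVP on geometries from B3LYP-D3(BJ)/def2-SVP in the gas phase, with each barrier counted from the separated molecules, wherever nothing else is named. The blind forecast that the ethyl member would have the lower barrier holds: the barrier in electronic energy above the separated molecules at ωB97M-V/def2-TZVP//B3LYP-D3(BJ)/def2-SVP in the gas phase for the ethyl member, 12.1 kcal/mol, is lower than that for the 3-nitrophenyl member, 16.9 kcal/mol. On the size of the gap, the blind forecast of 3.0 kcal/mol for the gap by which the ethyl member would lie below the other, both barriers taken in electronic energy above the separated molecules at ωB97M-V/def2-TZVP//B3LYP-D3(BJ)/def2-SVP in the gas phase, came out 1.8 kcal/mol too small, which counts as a hit. What, then, separates the two barriers? The barrier in electronic energy above the separated molecules at ωB97M-V/def2-TZVP//B3LYP-D3(BJ)/def2-SVP in the gas phase of the 3-nitrophenyl member lies 4.8 kcal/mol above that of the ethyl member.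

A gap in energy says nothing yet about the structure at the saddle point, so that has to be examined bond by bond. The group stands on N5. The next bond to ask about is N5-C4. What length does it have in each member? N5-C4 at the transition state of the 3-nitrophenyl member, 1.94 Å, is longer than that bond at the transition state of the ethyl member, 1.90 Å. The other new bond joins the end nitrogen N6 to C8, the carbon that bears both cyano groups. What distance does that pair keep? N6-C8 at the transition state of the ethyl member, 2.47 Å, is longer than that bond at the transition state of the 3-nitrophenyl member, 2.37 Å.

Lengths alone can mislead, so how far have the two forming bonds come, and on what measure? The bond orders are of Wiberg's kind, in the IAO basis, at B3LYP-D3(BJ)/def2-SVP. The mean share of their change in bond order that the two forming bonds have made at the transition state of the ethyl member, 36%, and that at the transition state of the 3-nitrophenyl member, 37%, are about the same. How evenly are they changing? The synchronicity at the transition state of the 3-nitrophenyl member, 0.73, is larger than that at the transition state of the ethyl member, 0.64. Is either bond further along within the ethyl member? At the transition state of the ethyl member, N5-C4 is further along than N6-C8. And where on the path does the saddle point stand? The transition state is early in both members.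

Where does the step end? The reaction energy in electronic energy between the separate, relaxed molecules of the two sides at ωB97M-V/def2-TZVP//B3LYP-D3(BJ)/def2-SVP in the gas phase for the 3-nitrophenyl member, -20.1 kcal/mol, is higher than that for the ethyl member, -22.7 kcal/mol. One check remains on the barriers themselves. The barrier in electronic energy above the separated molecules at B3LYP-D3(BJ)/def2-SVP in the gas phase for the ethyl member, 7.4 kcal/mol, is lower than that for the 3-nitrophenyl member, 11.8 kcal/mol. Does the barrier go along with the N6-C8 distance at the transition state?

In this pair the lower barrier in electronic energy above the separated molecules at ωB97M-V/def2-TZVP//B3LYP-D3(BJ)/def2-SVP in the gas phase goes with the longer N6-C8 distance at the transition state.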